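Four bonds have to be made or broken in `O=[c:9]1[o:6][n:8][c:2](-[c:4]2ccncc2)[o:3]1>>O=[C:9]=[O:6].c1c[c:4]([N:8]=[C:2]=[O:3])ccn1`: C4-N8 forms, while C4-C2, N8-O6 and C9-O3 break. As drawn, from left to right, this step is a loss of carbon dioxide from a dioxazolone to an isocyanate (the Lossen type). The left side is one molecule, `O=[c:9]1[o:6][n:8][c:2](-[c:4]2ccncc2)[o:3]1`, a five-membered ring of two carbons, two oxygens and one nitrogen with a pyridine ring attached to it. Inside the five-membered ring, C9 is a carbonyl carbon bonded to O3 and O6, O6 is bonded to N8, and C2 is bonded to N8 and O3. Outside that ring, C2 carries C4, the pyridine carbon across from the pyridine nitrogen. N8 carries no hydrogen and no other group. The right side is two separate molecules. The first, `O=[C:9]=[O:6]`, is carbon dioxide, made up of C9, its carbonyl oxygen and O6, and here O6-C9 rises to a double bond. The second, `[O:3]=[C:2]=[N:8][c:4]1ccncc1`, is the pyridine ring with an isocyanate chain on C4, running from C4 to N8, then C2, then O3. C2-O3 rises to a double bond. C4 passes from C2 to N8, and the pyridine ring goes with it. Only the level of the energy changes: the geometries are those of B3LYP-D3(BJ)/def2-SVP; the comparison is of electronic energies in the gas phase; a reaction energy is the difference between the separate, relaxed molecules of the two sides. For this step the calculation gives a reaction energy of -43.3 kcal/mol at B3LYP-D3(BJ)/def2-SVP and of -40.3 kcal/mol at ωB97M-V/def2-TZVP, a shift of +3.0 kcal/mol. Over 256 counted steps of this class, the same change of level shifts the reaction energy by +3.1 kcal/mol in the median, by +2.8 kcal/mol to +3.5 kcal/mol in eight of ten; this step is among those counted and lies inside that span. Given a further step of the class, its reaction energy at B3LYP-D3(BJ)/def2-SVP plus 3.1 kcal/mol stands for the one at ωB97M-V/def2-TZVP, with a margin of 0.4 kcal/mol (how far the span above reaches from its median); such a margin covers the move from one level to the other and says nothing of the error left at the second. On this step: -43.3 kcal/mol plus 3.1 kcal/mol gives -40.2 kcal/mol; the calculation at ωB97M-V/def2-TZVP has -40.3 kcal/mol; 0.1 kcal/mol apart, inside the margin.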